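The forecaster judged the molecule on the left to be among the most reactive of dipoles. It reasoned that the charge separation in that molecule would be poorly stabilized. The step it was looking at is `C[C:8]#[N+:3][CH2-:7].C[C:5]#[C:4]c1cccc([N+](=O)[O-])c1>>C[C:8]1=[N:3][CH2:7][C:4](c2cccc([N+](=O)[O-])c2)=[C:5]1C`. The step drawn here, read from left to right, is a 1,3-dipolar cycloaddition of a nitrile ylide to an alkyne. Partner A is `[CH2-:7][N+:3]#[C:8]C`, which bears N3, C7 and C8, and partner B is `C[C:5]#[C:4]c1cccc([N+](=O)[O-])c1`, which bears C4 and C5.

Reading the drawing comes next. C7 is the methylene carbon of partner A, C8 carries a methyl group, and N3 stands between them. In partner B, C5 carries a methyl group and C4 the nitrophenyl ring. C5-C4 and C8-N3 are drawn triple on the left and double on the right. Two bonds form, C8-C5 and C7-C4. The product on the right contains a five-membered ring.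

How high should the barrier be? The forecaster reasoned that the frontier orbital gap from such a dipole to any unsaturated partner would be small. It argued that partner A should be electron-rich and that the nitrophenyl group should withdraw electrons from partner B. The forecaster concluded that donation from partner A into partner B would be the main interaction and that the barrier should be low.

Which forming bond should be the shorter one at the transition state? The forecaster pictured C7 as the strongly nucleophilic end of the dipole, with the largest orbital coefficient, which is probably mistaken, as in such a nitrile ylide that end is usually the nitrile carbon, C8. It mistook the aryl-bearing carbon C4 for the better acceptor, which in an alkyne bearing an electron-withdrawing ring is the far carbon, C5. It therefore expected C7-C4 to be the shorter bond and C8-C5 to be noticeably longer.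

What should the transition state look like? A low barrier and a strongly exothermic product should give a structure that resembles the reactants. The forecaster concluded that the transition state would be early.

Now the questions go to the calculation, beginning with the geometry of the saddle point. The calculation locates a structure with a single imaginary frequency of 296i cm-1. The optimised structure has C8-C5 at 2.33 Å at the transition state. The forecast of 2.50 Å for C8-C5 is 0.17 Å longer than the calculated value. For the other new bond the optimised structure has C7-C4 at 2.63 Å. The forecast of 2.28 Å for C7-C4 is 0.35 Å shorter than the calculated value. The forecast that C7-C4 would be the shorter bond does not hold. The path then ends with C8-C5 at 1.48 Å at the product end of the path and C7-C4 at 1.51 Å. Along the path the bonds change in one stage.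

How high is the climb to that saddle point? The level is ωB97M-V/def2-TZVP//B3LYP-D3(BJ)/def2-SVP in the gas phase and the energies are given in electronic energy, unless something else is named; a barrier is counted from the separated molecules. In the calculation, keeping the structures of the saddle point and of the minima on both sides as B3LYP-D3(BJ)/def2-SVP gave them, the barrier in electronic energy above the separated molecules in the gas phase is 5.0 kcal/mol at B3LYP-D3(BJ)/def2-SVP, 6.9 kcal/mol at B3LYP-D3(BJ)/def2-TZVP, 6.0 kcal/mol at M06-2X/6-31G(d), 8.7 kcal/mol at M06-2X/def2-TZVP and 8.5 kcal/mol at ωB97M-V/def2-TZVP. The blind forecast of 9.0 kcal/mol for the barrier in electronic energy above the separated molecules at ωB97M-V/def2-TZVP//B3LYP-D3(BJ)/def2-SVP in the gas phase lies 0.5 kcal/mol over the calculated value and counts as a hit. Over the whole step the calculation has a -95.3 kcal/mol reaction energy in electronic energy between the separate, relaxed molecules of the two sides at ωB97M-V/def2-TZVP//B3LYP-D3(BJ)/def2-SVP in the gas phase.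

What is the climb made of? The cost of reaching the saddle point can be split into distortion of each partner and interaction between them. The 8.8 kcal/mol of electronic energy to distort partner A, the 7.8 kcal/mol of electronic energy to distort partner B and the electronic interaction energy of -11.6 kcal/mol between them add up to the barrier of 5.0 kcal/mol in electronic energy above the separated molecules at B3LYP-D3(BJ)/def2-SVP in the gas phase.

Which way does charge move between the partners? The frontier levels that face each other are the HOMO of partner A at -5.3 eV at B3LYP-D3(BJ)/def2-SVP and the LUMO of partner B at -2.5 eV at B3LYP-D3(BJ)/def2-SVP. Of the two possible pairings, the gap from the HOMO of partner A to the LUMO of partner B at B3LYP-D3(BJ)/def2-SVP, 2.8 eV, is smaller than the gap from the HOMO of partner B to the LUMO of partner A at B3LYP-D3(BJ)/def2-SVP, 6.7 eV. The bond orders are of Wiberg's kind, in the IAO basis and the charges are IAO charges, at B3LYP-D3(BJ)/def2-SVP. At the saddle point, partner A has given up 0.18 e of charge at the transition state, and partner B has taken up 0.18 e of charge at the transition state.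

How far have the new bonds come at the saddle point? The bond order of C8-C5 at the transition state, 0.24, is larger than that of C7-C4, 0.15. In terms of progress, C8-C5 has made 22% of its change in bond order at the transition state, and C7-C4 has made 15% of its change in bond order. In the motion across the saddle point, C8-C5 makes up 49% of the stretching of the two forming bonds in the imaginary mode, and C7-C4 makes up 51% of the stretching of the two forming bonds in the imaginary mode. The two forming bonds have made 19% of their change in bond order on average at the transition state. The blind forecast that the transition state would be early holds: the transition state is early.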